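Start with what sits on the reacting atoms in `Fc1ccccc1[C:5]#[N+:7][S-:1].[CH:9]#[CH:3]>>Fc1ccccc1-[c:5]1[n:7][s:1][cH:3][cH:9]1`. C5 carries a benzene ring with a fluorine on the ring carbon next to the point of attachment, and C5 is triple-bonded to N7. N7 bears the formal plus charge and is joined to S1, which bears the formal minus charge. The other partner is as bare as a reagent gets: C9 and C3 are triple-bonded to each other and each carries one hydrogen and no other group. Two bonds have to form, C5-C9 and S1-C3, and they tie the two ends of the chain of three atoms to the two ends of the alkyne. The product `Fc1ccccc1-c1ccsn1` is a five-membered ring with the fluorophenyl group still attached, and the two hydrogens stay on their carbons, now neighbours in the ring.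

As drawn, from left to right, this step is a 1,3-dipolar cycloaddition of a nitrile sulfide to an alkyne.

Anyone planning to make this ring has two plain questions. How high is the barrier on the way there? And how much does that figure depend on the level of theory behind it? A barrier quoted in a paper is always a barrier at some level, so the name of the level belongs beside the figure.

The saddle point and the minima on both sides were optimised at B3LYP-D3(BJ)/def2-SVP, and each of the other levels here is a single point on those same structures. What follows is electronic energy at B3LYP-D3(BJ)/def2-SVP in the gas phase wherever nothing else is named, with each barrier counted from the separated molecules.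

Begin with the level that found the structures. The way up comes to a barrier of 6.7 kcal/mol in electronic energy above the separated molecules at B3LYP-D3(BJ)/def2-SVP in the gas phase. From the two starting molecules to the ring, the calculation has a reaction energy of -83.6 kcal/mol in electronic energy between the separate, relaxed molecules of the two sides at B3LYP-D3(BJ)/def2-SVP in the gas phase.

What does B3LYP/6-31G(d) make of the same structures? There the climb stands at a barrier of 12.1 kcal/mol in electronic energy above the separated molecules at B3LYP/6-31G(d)//B3LYP-D3(BJ)/def2-SVP in the gas phase. Going from B3LYP-D3(BJ)/def2-SVP to B3LYP/6-31G(d)//B3LYP-D3(BJ)/def2-SVP, in electronic energy in the gas phase, raises the barrier, counted from the separated molecules, by 5.5 kcal/mol. For the whole step, the figure is a reaction energy of -79.0 kcal/mol in electronic energy between the separate, relaxed molecules of the two sides at B3LYP/6-31G(d)//B3LYP-D3(BJ)/def2-SVP in the gas phase.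

Next comes a different functional on the basis set of the optimisation. What barrier comes out of ωB97X-D/def2-SVP? The calculation arrives at a barrier of 10.0 kcal/mol in electronic energy above the separated molecules at ωB97X-D/def2-SVP//B3LYP-D3(BJ)/def2-SVP in the gas phase. Going from B3LYP-D3(BJ)/def2-SVP to ωB97X-D/def2-SVP//B3LYP-D3(BJ)/def2-SVP, in electronic energy in the gas phase, raises the barrier, counted from the separated molecules, by 3.4 kcal/mol. The ring then lies at a reaction energy of -90.0 kcal/mol in electronic energy between the separate, relaxed molecules of the two sides at ωB97X-D/def2-SVP//B3LYP-D3(BJ)/def2-SVP in the gas phase.

One more single point remains. What does ωB97M-V/def2-TZVP say about this one saddle point? Here the figure is a barrier of 10.1 kcal/mol in electronic energy above the separated molecules at ωB97M-V/def2-TZVP//B3LYP-D3(BJ)/def2-SVP in the gas phase. Going from B3LYP-D3(BJ)/def2-SVP to ωB97M-V/def2-TZVP//B3LYP-D3(BJ)/def2-SVP, in electronic energy in the gas phase, raises the barrier, counted from the separated molecules, by 3.5 kcal/mol. Closing the ring comes out as a reaction energy of -89.4 kcal/mol in electronic energy between the separate, relaxed molecules of the two sides at ωB97M-V/def2-TZVP//B3LYP-D3(BJ)/def2-SVP in the gas phase.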